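The propyl member is drawn as `CCC[C:1]([CH2:7][O:8][CH:5]=[CH2:2])=[CH2:6]>>CCC[C:1](=[CH2:7])[CH2:6][CH2:2][CH:5]=[O:8]` and the hydroxymethyl member as `OC[C:1]([CH2:7][O:8][CH:5]=[CH2:2])=[CH2:6]>>OC[C:1](=[CH2:7])[CH2:6][CH2:2][CH:5]=[O:8]`. Taken from left to right as drawn, the one reaction is a Claisen-type [3,3]-sigmatropic rearrangement of an allyl vinyl or allyl aryl ether, sulfide or amine and so is the other.

The single change between the two reactions is the group on C1: a propyl group in the propyl member, a hydroxymethyl group in the hydroxymethyl member. The left-hand side of each is an allyl vinyl ether, in which O8 joins the vinyl carbon C5 to the allylic carbon C7, with C1 doubly bonded to C6. The right-hand side of each is an aldehyde, with C5 as its carbonyl carbon, joined through C2 and C6 to C1, which is doubly bonded to C7. In both reactions the new bond C2-C6 forms and O8-C7 breaks; C5-O8 rises to a double bond and C7-C1 rises to a double bond; C2-C5 drops to a single bond and C1-C6 drops to a single bond. On each side the group is attached to C1, itself an atom of C7-C1 and C1-C6, and next to C6 and C7.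

The structures of reactants and products were optimised once, at B3LYP-D3(BJ)/def2-SVP, and their harmonic frequencies come from that level too; neither the level nor the medium changes: each number is a reaction energy at B3LYP-D3(BJ)/def2-SVP in the gas phase; a reaction energy is, for both members, the difference between the reactant and the product, each at its lowest located minimum, left-hand side subtracted from right-hand side; lower means further towards the negative; at 1.0 kcal/mol or less apart, two reaction energies are too close to call; the zero-point-corrected energy of a molecule is its electronic energy together with what its harmonic vibrations hold at absolute zero. In electronic energy the reaction energy of the propyl member is -15.7 kcal/mol and that of the hydroxymethyl member -20.1 kcal/mol, so that the hydroxymethyl member lies 4.4 kcal/mol lower. The propyl member's reaction energy in the zero-point-corrected energy amounts to -16.4 kcal/mol, the hydroxymethyl member's to -20.2 kcal/mol, so that the hydroxymethyl member lies 3.8 kcal/mol lower. The difference, the hydroxymethyl member's reaction energy less the propyl member's, is itself a reaction energy: that of a formal exchange, the hydroxymethyl member's reaction run forwards and the propyl member's run backwards. The shifts from electronic energy to the zero-point-corrected energy are -0.7 kcal/mol (the propyl member) and -0.1 kcal/mol (the hydroxymethyl member); with its sign, the difference is -4.4 kcal/mol before and -3.8 kcal/mol after the change, 0.6 kcal/mol apart. From 1,515 reactions of this class 1,477 pairs were formed and counted: this change of the kind of energy shifts a reaction energy by 0.4 kcal/mol and the difference within a pair by 0.2 kcal/mol, median sizes; in eight pairs out of ten the difference changes by at most 0.4 kcal/mol; for the 1,083 pairs that can be ranked in electronic energy, the ranking in the zero-point-corrected energy is the same in 1,047, reversed in none and too close to call in 36; this pair is part of that count. For a pair of the class that was not counted, take the difference as it stands in electronic energy and use that value in the zero-point-corrected energy: eight pairs out of ten stay within 0.4 kcal/mol; in 1,047 of the 1,083 ranked pairs the lower member stays the same; the 0.2 kcal/mol of a difference compares with 0.4 kcal/mol for a reaction energy on its own: at least double; the counts compare one setting with the other and give no verdict on the harmonic treatment. This pair's own difference changes by 0.6 kcal/mol between the two settings, outside the rule's 0.4 kcal/mol; the ranking is the same both times: the hydroxymethyl member lies lower in electronic energy and in the zero-point-corrected energy.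

How often such an estimate holds was counted on some computed cases of the class; for further cases it may hold less often.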